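Start with what hangs on the reacting atoms in `Clc1ccc([C:4](/[CH:8]=[CH:5]\[CH:6]=[CH2:3])=[O:9])cc1`. The carbonyl carbon C4 carries a para-chlorophenyl ring on one side and the chain carbon C8 on the other. C8 is doubly bonded to C5, and that double bond is drawn cis, which puts the ketone and the vinyl group on the same side of it. C5 is singly bonded to C6, and C6 bears the terminal methylene C3. The carbonyl oxygen O9 sits at one end of this six-atom chain and C3 at the other. In the product `Clc1ccc([C:4]2=[CH:8][CH:5]=[CH:6][CH2:3][O:9]2)cc1` these six atoms make up a six-membered ring that holds one oxygen.

As drawn, only one bond is made: C3-O9 forms. The double bonds move round to make room for it. C4-O9 drops to a single bond, C8-C4 rises to a double bond, C5-C8 drops to a single bond, C6-C5 rises to a double bond, and C3-C6 drops to a single bond. Nothing breaks outright.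

The forecaster reasoned that a ring closure in which a single bond forms and the double bonds merely shift should pass through one cyclic transition state, so that the path would run in one stage with no intermediate. It reasoned that the aryl group is conjugated at both ends of the step and should therefore neither help nor hurt the transition state, and that the chlorine should matter little at its distance. The forecaster thought that the polarised carbonyl and the oxygen lone pair should ease the closure, but that the loss of carbonyl conjugation would keep the reaction near thermoneutral and the barrier moderate. From that near balance the forecaster concluded that the transition state should be central.

Now to the computed path, with two conventions stated up front. Throughout, energies are given in electronic energy at B3LYP-D3(BJ)/def2-SVP in the gas phase, unless something else is named, and a barrier is counted from the minimum at the reactant end of the path. For the bonding, the bond orders are of Wiberg's kind, in the IAO basis and the charges are IAO charges.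

The thing to watch in the molecule is the gap between the methylene carbon and the carbonyl oxygen. On the reactant side of the summit, at 24% of the stretch of the path in which the bonds change the electronic energy at B3LYP-D3(BJ)/def2-SVP in the gas phase is 15.3 kcal/mol above the minimum at the reactant end of the path, with C3-O9 at 2.13 Å (bond order 0.20). Where is the summit itself? By the calculation, the transition state lies at 43% of the stretch of the path in which the bonds change. On the position, the blind forecast that the transition state would be central does not hold: judged by how far the bond changes have come, the transition state is early.

How high is the top? The path's own level yields a barrier in electronic energy above the minimum at the reactant end of the path at B3LYP-D3(BJ)/def2-SVP in the gas phase that comes to 16.9 kcal/mol. A single-point check on the same geometries returns a barrier in electronic energy above the minimum at the reactant end of the path at ωB97M-V/def2-TZVP//B3LYP-D3(BJ)/def2-SVP in the gas phase that comes to 17.3 kcal/mol. The blind forecast of 22.0 kcal/mol for the barrier in electronic energy above the minimum at the reactant end of the path at B3LYP-D3(BJ)/def2-SVP in the gas phase lies 5.1 kcal/mol over the calculated value.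

Beyond the summit the same carbon-oxygen contact is still the thing to look at, now close to the product end, where at 97% of the stretch of the path in which the bonds change the electronic energy at B3LYP-D3(BJ)/def2-SVP in the gas phase is 1.4 kcal/mol above the minimum at the reactant end of the path, with C3-O9 at 1.51 Å (bond order 0.88). As for the shape of the whole run, the blind forecast that the path would run in one stage holds: along the path the bonds change in one stage.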